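In `CO[C:6](=[CH2:7])[O:2][CH2:5][C:9](C(=O)N(C)C)=[CH2:4]>>CO[C:6]([CH2:7][CH2:4][C:9](C(=O)N(C)C)=[CH2:5])=[O:2]`, the bond to be made is C7-C4 and the bond to be broken is O2-C5. As drawn, from left to right, this step is a Claisen-type [3,3]-sigmatropic rearrangement of an allyl vinyl or allyl aryl ether, sulfide or amine. In the reactant, `[CH2:7]=[C:6](OC)[O:2][CH2:5][C:9](=[CH2:4])C(=O)N(C)C`, O2 links two carbon fragments. O2 is bonded to C6, which bears a methoxy group and is double-bonded to the methylene carbon C7. O2 is also bonded to the methylene carbon C5, and C5 is attached to C9. C9 carries the dimethylamide group through its carbonyl carbon and is double-bonded to the methylene carbon C4. The new bond C7-C4 joins two methylene ends. C7-C6 drops to a single bond, and C6-O2 rises to a double bond. C9-C4 drops to a single bond, and C5-C9 rises to a double bond. In the product, `[CH2:5]=[C:9]([CH2:4][CH2:7][C:6](=[O:2])OC)C(=O)N(C)C`, C6 is the carbonyl carbon of a methyl ester, and C7 and C4 form a two-carbon link from C6 to C9, which holds the dimethylamide group and the terminal methylene carbon C5. All barriers rest on electronic energies from B3LYP-D3(BJ)/def2-SVP; the structures are the gas-phase ones throughout, and a solvent model is laid on them in single-point calculations; as its zero a barrier has the reactant at its lowest located minimum. In the gas phase this step's barrier is 18.5 kcal/mol; in a conductor-like polarizable continuum model of acetonitrile it is 19.8 kcal/mol; that makes a shift of +1.3 kcal/mol. Across the 2,229 steps counted in this class, the shifts centre on a median of -1.2 kcal/mol, with eight of ten inside -2.1 kcal/mol to -0.2 kcal/mol; this step belongs to those counted and lies above that span. As for a further step of this class, the class's rule gives that step's barrier in the conductor-like model of acetonitrile as the one in the gas phase less 1.2 kcal/mol; the margin that goes with the estimate is 1.0 kcal/mol, the span's greatest distance from the median; what the margin covers is the shift's spread among the counted steps, not a model's error; more than half of the median shift is margin here (1.0 kcal/mol of 1.2 kcal/mol): the direction carries to a further step, the size much less so. Worked through for this step, 18.5 kcal/mol less 1.2 kcal/mol equals 17.3 kcal/mol; the calculation in the conductor-like model of acetonitrile gives 19.8 kcal/mol, a distance of 2.5 kcal/mol, outside the margin; had nothing been taken off, only 1.3 kcal/mol would lie between the two: this step is served better without the rule. The path computed for this step runs through the boat saddle point.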